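The question is how high the barrier of the step `N/[CH:4]=[N:8]\[C:2](N)(N)[CH:5]=O>>N[CH:4]([N:8]=[C:2](N)N)[CH:5]=O` stands and what its transition state looks like.

The forecaster could see the two structures and the bonds that change, but it could see no number of the calculation. The drawings show what moves. In the reactant, C2 carries two amino groups, N8 and the formyl carbon C5, and N8 is double-bonded to C4, which bears a third amino group. In the product, C5 is bonded to C4, which keeps its amino group, and N8 is double-bonded to C2, which keeps its two amino groups. The formyl group itself stays intact on both sides. C5-C4 forms and C2-C5 breaks, while C2-N8 rises to a double bond and C4-N8 drops to a single bond.

The forecaster pictured C5 sliding across the three-atom unit of C4, N8 and C2. It reasoned that C5 had to bridge both ends of that unit in a four-membered arrangement, with N8 at the far corner. It argued, mistakenly, that a one-step carbon shift of this kind had no allowed concerted pathway in the usual orbital sense; in fact a suprafacial shift with inversion at the migrating carbon is formally allowed. The forecaster thought that the amino groups on C2 should still help. It expected C2 to take on cationic character spread over both amino nitrogens and N8 as C2-C5 stretched. It also expected the carbonyl oxygen to absorb the character left on C5. The forecaster weighed the supposedly forbidden nature of the shift against that push and the driving force of the step, and it arrived at a figure for the barrier. It reasoned that the driving force should pull the transition state toward the reactant side, but that the cyclic geometry should force both distances to be similar. The forecaster expected C2-C5 to be a little shorter than C5-C4, and it concluded that the transition state should be central.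

Now the energies of the step. The level is ωB97M-V/def2-TZVP//B3LYP-D3(BJ)/def2-SVP in the gas phase and the energies are given in electronic energy, unless something else is named; a barrier is counted from the minimum at the reactant end of the path. For the step as a whole, the calculation gives a reaction energy of -9.7 kcal/mol in electronic energy between the minima at the two ends of the path at ωB97M-V/def2-TZVP//B3LYP-D3(BJ)/def2-SVP in the gas phase. The climb comes out as a barrier in electronic energy above the minimum at the reactant end of the path at ωB97M-V/def2-TZVP//B3LYP-D3(BJ)/def2-SVP in the gas phase that comes to 68.4 kcal/mol. The blind forecast of 38.0 kcal/mol for the barrier in electronic energy above the minimum at the reactant end of the path at ωB97M-V/def2-TZVP//B3LYP-D3(BJ)/def2-SVP in the gas phase came out 30.4 kcal/mol too low.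

Next comes the geometry of the two carbon-carbon bonds. The path opens with C2-C5 at 1.54 Å at the reactant end of the path, and the optimised structure has C2-C5 at 2.13 Å at the transition state. The forecast of 2.10 Å for C2-C5 came out 0.03 Å too short, which counts as a hit. The new bond ends with C5-C4 at 1.53 Å at the product end of the path, and the computed structure of the saddle region has C5-C4 at 2.11 Å at the transition state. The forecast of 2.22 Å for C5-C4 came out 0.11 Å too long, which counts as a hit. Set side by side, C5-C4 at the transition state, 2.11 Å, and C2-C5, 2.13 Å, are about the same.

How far have the bonds come at this point of the path? Bond orders are Wiberg bond orders in the IAO basis and charges are IAO charges, at B3LYP-D3(BJ)/def2-SVP. The two carbon-carbon contacts carry a C5-C4 bond order of 0.41 at the transition state and a C2-C5 bond order of 0.29. What of the two bonds to the nitrogen between them? There the calculation finds a C2-N8 bond order of 1.23 and a C4-N8 bond order of 1.22. The receiving carbon C4 carries a charge of 0.14 e on C4 at the reactant end of the path and a charge of -0.03 e on C4 at the transition state.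

The bond orders can also be read as progress. C5-C4 stands at 43% of its change in bond order, and C2-C5 stands at 69% of its change in bond order. At the transition state, C5-C4 is less advanced than C2-C5. On average the two forming and breaking bonds stand at 56% of their change in bond order at the transition state. Along the path the bonds change in one stage. The blind forecast that the transition state would be central holds: the saddle point is central.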